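What does the transition state look like when these two molecules react, `C/[N+:5]([CH2-:2])=[CH:9]/c1ccc(F)cc1.FC[C:3]#[CH:6]>>C[N:5]1[CH2:2][C:3](CF)=[CH:6][C@H:9]1c1ccc(F)cc1`, and how much does it cost to reach it?

The forecaster thought that the left-hand molecule would be a high-lying, strongly nucleophilic dipole, with no electron-withdrawing group to stabilise it. The step drawn here, read from left to right, is a 1,3-dipolar cycloaddition of an azomethine ylide to an alkyne. Before any number, let us read the drawing together. Here partner A is `[CH2-:2]/[N+:5](C)=[CH:9]\c1ccc(F)cc1`, which bears C2, N5 and C9, and partner B is `[CH:6]#[C:3]CF`, which bears C3 and C6. In partner A, N5 is bonded to C2 and C9, and C9 bears the fluorophenyl ring. The formal charges sit on N5 and C2. Partner B has a triple bond between C3 and C6, C3 bears the fluoromethyl group, and C6 bears a hydrogen. Two bonds form, C9-C6 and C2-C3, a five-membered ring closes, C6-C3 drops to a double bond, and C9-N5 drops to a single bond.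

The forecaster expected the alkyne to be only mildly activated by the inductive pull of the fluoromethyl group. The forecaster reasoned that a favourable orbital match would offset the cost of forcing the two alkyne carbons into a ring, and it guessed a figure for the climb from the separated partners. The forecaster expected C2-C3 to be the shorter contact, since C2 would carry most of the negative charge. The forecaster expected C9-C6 to be the longer contact, since the charge on C9 would spread into the fluorophenyl ring. Both contacts should stay long beside the final single bonds, and the frameworks should stay near the reactant geometries. The forecaster concluded that the transition state would be early.

With that forecast in hand, we can open the calculation and take one item at a time, beginning at the saddle point itself. The calculation locates a transition state with a single imaginary frequency of 291i cm-1, and its reacting atoms form a ring of five atoms. The path runs in one stage.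

Take the contact at the aryl-bearing carbon. The optimised structure has C9-C6 measuring 2.45 Å at the transition state. The forecast of 2.45 Å for C9-C6 turned out exactly right, which counts as a hit. Turn now to the methylene carbon, where the saddle point has C2-C3 measuring 2.47 Å. The forecast of 2.25 Å for C2-C3 turned out 0.22 Å too short. C9-C6 at the transition state, 2.45 Å, and C2-C3, 2.47 Å, are about the same. The finished ring has C9-C6 measuring 1.51 Å at the product end of the path and C2-C3 measuring 1.51 Å.

Now we leave the geometry and ask how much it costs to reach this point. What follows is electronic energy at ωB97M-V/def2-TZVP on geometries from B3LYP-D3(BJ)/def2-SVP in the gas phase, with each barrier counted from the separated molecules, wherever nothing else is named. Both partners must bend on the way, and the electronic distortion energy of partner A at B3LYP-D3(BJ)/def2-SVP in the gas phase, 6.3 kcal/mol, and that of partner B, 5.9 kcal/mol, are about the same. Set against that distortion stands an electronic interaction energy of -14.8 kcal/mol between the two distorted partners at the transition state at B3LYP-D3(BJ)/def2-SVP in the gas phase. On the frontier orbitals, the gap from the HOMO of partner A to the LUMO of partner B at B3LYP-D3(BJ)/def2-SVP, 4.6 eV, is smaller than the gap from the HOMO of partner B to the LUMO of partner A at B3LYP-D3(BJ)/def2-SVP, 6.7 eV.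

Measured from the complex, the calculation finds a barrier of 4.1 kcal/mol at ωB97M-V/def2-TZVP//B3LYP-D3(BJ)/def2-SVP in the gas phase, in electronic energy, above the complex of the two partners. From the separated molecules, the saddle point comes out at a barrier of -0.9 kcal/mol at ωB97M-V/def2-TZVP//B3LYP-D3(BJ)/def2-SVP in the gas phase, in electronic energy, above the separated molecules. The blind forecast of 9.0 kcal/mol for the barrier in electronic energy above the separated molecules at ωB97M-V/def2-TZVP//B3LYP-D3(BJ)/def2-SVP in the gas phase turned out 9.9 kcal/mol too high. The separated molecules first bind to a complex that lies 5.0 kcal/mol below them; the saddle point lies above that complex and below the separated molecules: hence the minus sign. Over the whole step there is a reaction energy of -88.4 kcal/mol at ωB97M-V/def2-TZVP//B3LYP-D3(BJ)/def2-SVP in the gas phase, in electronic energy, between the separate, relaxed molecules of the two sides.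

One more question remains: where on the path does the saddle point sit? Charges are IAO charges and bond orders are Wiberg bond orders in the IAO basis, at B3LYP-D3(BJ)/def2-SVP. Between the partners, partner A has given up 0.14 e of charge at the transition state, and partner B has taken up 0.14 e of charge at the transition state. The new contacts show C9-C6 with a bond order of 0.21 at the transition state and C2-C3 with a bond order of 0.21. The bonds of the old framework show C9-N5 with a bond order of 1.29, C6-C3 with a bond order of 2.62 and C2-N5 with a bond order of 1.34. Along the path C9-C6 and C2-C3 change together, and at the transition state, C9-C6 and C2-C3 are about equally far along. On average the two forming bonds stand at 19% of their change in bond order at the transition state. The blind forecast that the transition state would be early holds: the saddle point is early.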